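`CC(C)(C)[N:5]=[N+:4]=[N-:2].CO/[CH:8]=[CH:1]/C`

Notes to myself on the azide and the alkene. Substituents come to mind straight away. In the azide, N5 is the nitrogen that carries the tert-butyl group, N4 is the central nitrogen with the formal plus charge, and N2 is the terminal nitrogen with the formal minus charge. In the alkene, C8 carries the methoxy group through its oxygen, C1 carries the methyl group, and each of these two carbons also bears one hydrogen.

The whole step as drawn: `CC(C)(C)[N:5]=[N+:4]=[N-:2].CO/[CH:8]=[CH:1]/C>>CO[C@@H:8]1[N:5](C(C)(C)C)[N:4]=[N:2][C@H:1]1C`.

The step drawn here, read from left to right, is a 1,3-dipolar cycloaddition of an azide to an alkene.

Now what the drawing demands. N5 ends up bonded to C8, the carbon with the methoxy group, and N2 ends up bonded to C1, the carbon with the methyl group. Two bonds form, N5-C8 and N2-C1. The product ring as drawn has five atoms: C8, N5, N4, N2 and C1. The tert-butyl group stays on N5, so in the product it sits on the ring nitrogen next to the methoxy carbon. C8-C1 drops to a single bond, and N5-N4 drops to a single bond. The drawn product carries no formal charges, and C8 and C1 are stereocentres in it.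

One convention: what follows is electronic energy at B3LYP-D3(BJ)/def2-SVP in the gas phase, with each barrier counted from the complex of the two partners, wherever nothing else is named. A note on terms: by bond order is meant the Wiberg bond order in the IAO basis, by charge the IAO charge.

Now the path, from the reactant end. Look at the gap between N5 and C8 and the gap between N2 and C1.

At 2% of the stretch of the path in which the bonds change, the electronic energy at B3LYP-D3(BJ)/def2-SVP in the gas phase is 11.7 kcal/mol above the complex of the two partners, with N5-C8 at 2.51 Å (bond order 0.06), N2-C1 at 2.58 Å (0.06).

Where does the transition state lie?

The transition state is reached at 39% of the stretch of the path in which the bonds change.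

How high does it stand?

The calculation gives a barrier that comes to 20.5 kcal/mol in electronic energy above the complex of the two partners at B3LYP-D3(BJ)/def2-SVP in the gas phase. Beside it stands a barrier that comes to 25.0 kcal/mol in electronic energy above the complex of the two partners at ωB97M-V/def2-TZVP//B3LYP-D3(BJ)/def2-SVP in the gas phase.

How far have the two new bonds come at that point?

The two forming bonds have made 34% of their change in bond order at the transition state, on average: by that measure (under 40% early, over 60% late) it is early; where it lies on the way, in per cent of the stretch, is another measure. The path has a single stage.

N5 with C8 and N2 with C1 are the atoms to look at again.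

At 96% of the stretch of the path in which the bonds change, the electronic energy at B3LYP-D3(BJ)/def2-SVP in the gas phase is 9.7 kcal/mol below the complex of the two partners, with N5-C8 at 1.63 Å (bond order 0.85), N2-C1 at 1.50 Å (0.96). From the point at 96% of that stretch the energy has 11.6 kcal/mol yet to fall to the minimum at the product end of the path. The step has a reaction energy that comes to -21.3 kcal/mol in electronic energy between the minima at the two ends of the path at B3LYP-D3(BJ)/def2-SVP in the gas phase.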